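`CC(C)/[CH:7]=[S+:3]/[O-:6].NC(=O)[CH:1]=[CH2:9]`

Let us start with the ring of five atoms in which the bonds change: C7, S3, O6, C9 and C1, in that order around the ring. Here is the step as drawn on the board: `CC(C)/[CH:7]=[S+:3]/[O-:6].NC(=O)[CH:1]=[CH2:9]>>CC(C)[C@H:7]1[S:3][O:6][CH2:9][C@@H:1]1C(N)=O`. As drawn, from left to right, this step is a 1,3-dipolar cycloaddition of a sulfine (a thiocarbonyl oxide) to an alkene.

Take the left partner, `CC(C)/[CH:7]=[S+:3]/[O-:6]`. C7 carries an isopropyl group and one hydrogen and is double-bonded to S3. S3 wears the formal positive charge, and O6, bonded to it, wears the formal negative charge. So C7, S3 and O6 make up one edge of our ring, and its two ends are C7 and O6. The right partner, `[CH2:9]=[CH:1]C(N)=O`, supplies the other edge: C1 carries the amide group, C9 is a methylene end, and a double bond joins them.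

Now we read across the arrow to `CC(C)[C@H:7]1[S:3][O:6][CH2:9][C@@H:1]1C(N)=O`. C7 is joined to C1 and O6 is joined to C9, so a ring closes. Two bonds form, C7-C1 and O6-C9. C7-S3 drops to a single bond, and C1-C9 drops to a single bond. The formal charges on S3 and O6 are gone in the drawn product, and C7 and C1 are now stereocentres. The transition state we follow is the exo one, with the amide carbonyl group s-trans to the C1-C9 double bond.

Three things are open on the board. Where along the path does the transition state lie? How high is it? And do C7-C1 and O6-C9 change together or one after the other? We walk the path from the reactant end to settle these.

We need our conventions in place: barriers are counted from the complex of the two partners; unless something else is named they are given in electronic energy, in the gas phase, at B3LYP-D3(BJ)/def2-SVP. Also, by bond order is meant the Wiberg bond order in the IAO basis.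

We begin with the two pairs of atoms that the new bonds join, and we read their distances and bond orders. 2% into the stretch of the path in which the bonds change, the electronic energy at B3LYP-D3(BJ)/def2-SVP in the gas phase stands at 6.3 kcal/mol above the complex of the two partners; C7-C1 is 2.81 Å long (bond order 0.04), O6-C9 is 2.59 Å long (0.07).

Next we go to the top of the profile and mark its place. The transition state comes at 52% of the stretch of the path in which the bonds change. How high is that top? The climb comes out as a barrier of 16.3 kcal/mol in electronic energy above the complex of the two partners at B3LYP-D3(BJ)/def2-SVP in the gas phase. Beside it on the board stands a barrier of 23.7 kcal/mol in electronic energy above the complex of the two partners at ωB97M-V/def2-TZVP//B3LYP-D3(BJ)/def2-SVP in the gas phase. What sort of transition state do we have here? Judged by how far the bond changes have come, the transition state is early.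

Now the question of sequence, with both new bonds in view. Along the path the bonds change in one stage. Two marks go on the board for the two bonds: C7-C1 is half changed at 62% of the stretch of the path in which the bonds change, and O6-C9 is half changed at 57% of that stretch.

Past the saddle point, we look again at the same two pairs of atoms and at the energy. 74% into the stretch of the path in which the bonds change, the electronic energy at B3LYP-D3(BJ)/def2-SVP in the gas phase stands at 7.4 kcal/mol above the complex of the two partners; C7-C1 is 2.05 Å long (bond order 0.65), O6-C9 is 1.75 Å long (0.73). At 74% of that stretch the path is not yet at its end: the energy there lies 42.6 kcal/mol above the minimum at the product end of the path. The step has a reaction energy of -35.2 kcal/mol in electronic energy between the minima at the two ends of the path at B3LYP-D3(BJ)/def2-SVP in the gas phase. The def2-SVP basis is too small for the bonds of oxidised sulfur. This step's reaction energy is better taken from ωB97M-V/def2-TZVP, which on the same geometries gives -29.7 kcal/mol.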